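For the step `CC(C)(c1ccccc1Cl)[S@H+:1][SiH2-:2]>>CC(C)(c1ccccc1Cl)[S:1][SiH3:2]`, what barrier does the calculation give, how does it depend on the kind of calculation, and what allowance does a next step of the same class need?

S1 is bonded to three partners: H1, Si2 and a carbon that bears two methyl groups and a chlorophenyl ring, with the chlorine on the ring carbon next to the point of attachment. Si2, the direct neighbour of S1, bears two hydrogens of its own and a lone pair. As drawn, from left to right, this step is a shift of a hydrogen from sulfur to silicon in the Lewis adduct of a silylene with a single thiol molecule, the second half of the insertion into the S-H bond, computed in the gas phase. In the reactant `CC(C)([SH+:1][SiH2-:2])c1ccccc1Cl`, S1 carries a formal positive charge and Si2 a formal negative charge, and each of the two atoms has three bonds. H1 is the atom that changes place: the S1-H1 bond breaks and the Si2-H1 bond forms. The product `CC(C)([S:1][SiH3:2])c1ccccc1Cl` is neutral, with no formal charge on either atom: the new Si2-H1 bond gives Si2 three hydrogens, and S1 now bears two bonds, one to Si2 and one to its carbon.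

Electronic energies in the gas phase, barriers from the reactant at its lowest located minimum; both levels on geometries from B3LYP-D3(BJ)/def2-SVP. +2.7 kcal/mol: by so much this step's barrier moves from B3LYP-D3(BJ)/def2-SVP, 18.4 kcal/mol, to ωB97M-V/def2-TZVP, 21.1 kcal/mol. The moves of 141 steps computed alike in its class have the median +3.7 kcal/mol; eight of ten of those steps lie between +2.9 kcal/mol and +4.8 kcal/mol: this step lies under the lower end of that span. A next step of this class computed alike: its barrier at B3LYP-D3(BJ)/def2-SVP plus the class's median, give or take 1.1 kcal/mol, is what to expect at ωB97M-V/def2-TZVP: it held in eight of ten or more of these steps. Taken as it is, this step's barrier at B3LYP-D3(BJ)/def2-SVP misses the one at ωB97M-V/def2-TZVP by 2.7 kcal/mol; the median puts the sum at 22.1 kcal/mol, a distance of 1.0 kcal/mol: within the allowance; the allowance is the greater distance from the median to an end of the span, so a step past the end nearer the median may still lie within it. This step belongs to the 141 steps counted.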